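`CC(C)/[CH:4]=[S+:6]/[O-:7].C[C:8](C=O)=[CH2:3]>>CC(C)[C@@H:4]1[S:6][O:7][CH2:3][C@@:8]1(C)C=O`

`CC(C)/[CH:4]=[S+:6]/[O-:7].C[C:8](C(=O)C(F)(F)F)=[CH2:3]>>CC(C)[C@@H:4]1[S:6][O:7][CH2:3][C@@:8]1(C)C(=O)C(F)(F)F`

The two reactions drawn here belong to one class: read from left to right, each is a 1,3-dipolar cycloaddition of a sulfine (a thiocarbonyl oxide) to an alkene.

One thing differs between the two drawings: the group on C8 is a formyl group in the formyl member and a trifluoroacetyl group in the trifluoroacetyl member. One partner in both is a sulfine carrying an isopropyl group. C4 bears that group and one hydrogen and is double-bonded to S6, which carries a positive formal charge; S6 is joined to O7, which carries a negative one. The other partner is an alkene with a methylene end, C3, and a second end, C8, which holds a methyl group and the varied carbonyl group.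

In both members, two bonds form: C4-C8 and O7-C3. No bond breaks as drawn. C4-S6 drops to a single bond, and C8-C3 drops to a single bond. The varied group sits directly on C8, an atom that takes one of the new bonds, and its carbonyl carbon stays outside the new ring. Each product is a saturated ring of five atoms, running C4, S6, O7, C3, C8 and back to C4, with sulfur and oxygen bonded to each other and no formal charges left on them. In that ring C8 holds the methyl group and the varied group, C4 keeps its isopropyl group and hydrogen, and both of these carbons are drawn as stereocentres.

A gap is called only where it is larger than 1.0 kcal/mol; the zero of both barriers is the separated molecules; the barriers are told in electronic energy, in the gas phase; both levels are asked on one set of geometries, optimised at B3LYP-D3(BJ)/def2-SVP.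

At M06-2X/def2-TZVP the calculation gives 16.4 kcal/mol for the formyl member and 14.6 kcal/mol for the trifluoroacetyl member, a gap of 1.8 kcal/mol with the trifluoroacetyl member as the lower.

At ωB97M-V/def2-TZVP the barrier is 17.3 kcal/mol for the formyl member and 14.9 kcal/mol for the trifluoroacetyl member: the two lie 2.4 kcal/mol apart, and the trifluoroacetyl member has the lower barrier.

The formyl member's barrier moves by +0.9 kcal/mol from M06-2X/def2-TZVP to ωB97M-V/def2-TZVP, the trifluoroacetyl member's by +0.3 kcal/mol; taken as the trifluoroacetyl member's barrier less the formyl member's, the gap is -1.8 kcal/mol at M06-2X/def2-TZVP and -2.4 kcal/mol at ωB97M-V/def2-TZVP, a move of 0.6 kcal/mol.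

With 481 pairs of 378 reactions of this class counted, barriers move by 0.3 kcal/mol in the median, gaps by 0.2 kcal/mol, each taken without its sign; in eight of ten pairs the gap moves by 0.4 kcal/mol at most; the order that is called at M06-2X/def2-TZVP, in 337 pairs, stands at ωB97M-V/def2-TZVP in 320, is turned round in none and is too close to call in 17; this pair is among those counted.

With a further pair of the class in view, the gap at M06-2X/def2-TZVP carries over to ωB97M-V/def2-TZVP as it is, within 0.4 kcal/mol in eight cases of ten; the barriers themselves move somewhat further: 0.3 kcal/mol in the median against 0.2 kcal/mol, less than twice as far; how true either level is lies outside these numbers.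

This pair's gap moves by 0.6 kcal/mol, beyond the 0.4 kcal/mol that eight of ten keep; the pair's order holds: the trifluoroacetyl member has the lower barrier at M06-2X/def2-TZVP and at ωB97M-V/def2-TZVP.

How often such an estimate holds was counted on some computed cases of the class; for further cases it may hold less often.

The members are compared by their exo transition states, and the endo ones are left out.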